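`CC/[C:8](=[N:6]\C)[O:9][c:2]1ccccc1>>CC[C:8]([N:6](C)[c:2]1ccccc1)=[O:9]`

`C/[N:6]=[C:8](\C1OCCO1)[O:9][c:2]1ccccc1>>C[N:6]([C:8](C1OCCO1)=[O:9])[c:2]1ccccc1`

Read from left to right, both reactions drawn here are of one class: each is a Chapman rearrangement.

Both reactions share one core: a phenyl ring on O9, O9 on C8, C8 double-bonded to N6, and a methyl group on N6. Each starting molecule is an aryl imidate, and C2 is the phenyl ring carbon attached to O9. On the product side, that same ring carbon is attached to N6: C2-N6 forms and C2-O9 breaks. The phenyl ring has changed ends on the three-atom chain of O9, C8 and N6. As drawn, O9-C8 rises to a double bond and C8-N6 drops to a single bond.

The one group that is changed sits on C8. C8 keeps its three neighbours from left to right, and it stands next to both O9 and N6, the two atoms that change partner at C2. In the ethyl member, the group is an ethyl chain joined through its methylene carbon. In the 1,3-dioxolan-2-yl member, it is a five-membered ring of three carbons and two oxygens, joined to C8 through the ring carbon that lies between the two oxygens.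

Both products are tertiary amides, with N6 carrying C8, the methyl group and the phenyl ring. The ethyl member gives the propanoyl amide. The 1,3-dioxolan-2-yl member gives the amide with the intact ring on its carbonyl carbon, C8.

One set of geometries, from the gas phase, serves both media; no lower barrier is named where the two lie within 1.0 kcal/mol; electronic energy and the level B3LYP-D3(BJ)/def2-SVP apply to every barrier here; for either member a barrier is the height above the reactant at its lowest located minimum.

The ethyl member's barrier stands at 40.5 kcal/mol and the 1,3-dioxolan-2-yl member's at 40.9 kcal/mol in the gas phase: the two lie 0.4 kcal/mol apart, too close to call.

In a conductor-like polarizable continuum model of acetonitrile one finds a barrier of 38.3 kcal/mol for the ethyl member and of 40.1 kcal/mol for the 1,3-dioxolan-2-yl member; the gap is 1.8 kcal/mol, and the lower barrier is the ethyl member's.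

The change from the gas phase to the conductor-like model of acetonitrile moves the ethyl member's barrier by -2.2 kcal/mol and the 1,3-dioxolan-2-yl member's by -0.8 kcal/mol; taken as the 1,3-dioxolan-2-yl member's barrier less the ethyl member's, the gap is +0.4 kcal/mol in the gas phase and +1.8 kcal/mol in the conductor-like model of acetonitrile, a move of 1.4 kcal/mol.

Taking the counted pairs of the class together, 178 pairs of 132 reactions, the sizes of the moves have these medians: 2.1 kcal/mol for a barrier, 0.7 kcal/mol for a gap; for eight of ten gaps the move is 1.6 kcal/mol or less; where the gap is called in the gas phase, in 99 pairs, the order holds in the conductor-like model of acetonitrile in 77, turns in none and is too close to call in 22; this pair is among those counted.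

Should a further pair of this class come up, take the gap in the gas phase as the estimate of the gap in the conductor-like model of acetonitrile, usually to within 1.6 kcal/mol; against a gap's 0.7 kcal/mol, a barrier's own median move is 2.1 kcal/mol: twice as much or more; how true the continuum model is lies outside these numbers.

This pair's own move of the gap, 1.4 kcal/mol, lies within the 1.6 kcal/mol that covers eight cases of ten; and an order that cannot be called in the gas phase is called in the conductor-like model of acetonitrile: the lower barrier is the ethyl member's.

How often such an estimate holds was counted on some computed cases of the class; for further cases it may hold less often.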